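The triazole ring with its ethyl group, the ether link from that ring to the benzene ring, the ring ligand on ruthenium and the methanesulfonyl group on nitrogen stay the same on both sides of the step: `CCn1cc(COc2ccccc2[CH:6]=[O:4])nn1.[RuH:3]<-1<-2<-3<-4<-56(<-[cH]7[c]1([cH]2[c]5(C)[cH]4[c]37C)C)<-[NH2:1]CC[N]6S(C)(=O)=O>>CCn1cc(COc2ccccc2[CH2:6][OH:4])nn1.[Ru:3]<-1<-2<-3<-4<-56(<-[c]7(C)[cH]1[c]2([cH]5[c]3(C)[cH]74)C)[N](CC[NH:1]6)S(=O)(=O)C`. In kind, the step is a transfer of two hydrogens, one from ruthenium and one from nitrogen, to a carbonyl group. In the starting complex Ru3 bears mesitylene and a mesylated ethylenediamine. In that ligand an ethylene bridge joins N1, which carries H1, to the nitrogen bearing the methanesulfonyl group, and Ru3 carries H3. The partner is an aldehyde: C6-O4 sits on the benzene ring, beside the ether oxygen. The source of both energies and geometries is a neural network potential named OrbMol v2. As drawn, C6-H3 and O4-H1 form, and Ru3-H3 and N1-H1 break. The drawing leaves several matters open. Do the partners stay together on both sides of the step, or do they drift apart? At the start and at the end the two drawn molecules lie together as one complex. How do they meet? In the arrangement computed, the aromatic ring on C6 faces the ring ligand of Ru3. Which bond lengths can be given for the first minimum and the second minimum? No bond lengths are given for the start and the end, as too few were checked. How far has each hydrogen travelled at the saddle point, and does a single hydrogen lead? Ru3-H3 stands at 1.90 Å in the transition state, and C6-H3 is 1.23 Å in the transition state. N1-H1 is 1.16 Å at the transition state, and O4-H1 is 1.33 Å at the transition state. At the transition state the hydride lies nearer to carbon than to the metal but still bridges both, and the proton is on the move. The atoms around the moving pair complete the picture. O4-C6 is 1.32 Å in the transition structure, and at the saddle point Ru3-N1 measures 2.09 Å. The angle Ru3-H3-C6 is 149° in the transition structure, and the angle N1-H1-O4 measures 167° at the transition state. Does the hydride travel alone for part of the way? A stop on the way, at an ion pair in which only the hydride has moved, is not ruled out by this method, and it would mean a second saddle point. OrbMol v2 was fitted to ωB97M-V/def2-TZVPD, and a small network taught at this level on like steps corrected the electronic energies. What does the crossing cost? Barriers count from the first minimum, in gas-phase electronic energy. The path from the first minimum crosses an activation barrier of 14.9 kcal/mol. One arrangement and conformer of the partners was followed, and a lower one may exist. Where does the second minimum lie against the first? The end lies 1.5 kcal/mol above the start. Zero-point energy is not part of the electronic energies, while a hydrogen moves in this step. The earlier and later steps of the cycle were not computed.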